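The alkyne `[CH:4]#[C:5]Cc1ccc(OC)cc1` has its reacting atoms at the end of a three-carbon chain. C4 is the terminal carbon of the triple bond and carries a single hydrogen. C5 is the inner carbon of that triple bond and carries a methylene group. This methylene group is the link to a benzene ring, so neither C4 nor C5 is bonded to the ring directly. The ring has six carbon atoms and bears two substituents: the methylene group, and a methoxy group on the opposite ring carbon, in the para position. The partner is diimide, `[NH:9]=[NH:8]`, a molecule of two nitrogen atoms and two hydrogen atoms and nothing else. N8 and N9 are joined by a double bond; H8 sits on N8 and H9 sits on N9.

In this step both hydrogens pass from the nitrogen pair to the carbon pair. H9 leaves N9 for the terminal carbon, so H9-N9 breaks and H9-C4 forms; H8 leaves N8 for the inner carbon, so N8-H8 breaks and H8-C5 forms. The triple bond C4-C5 becomes a double bond, and the double bond N9-N8 becomes the triple bond of dinitrogen, `[N:9]#[N:8]`, which carries no hydrogen. The other product is `[CH2:4]=[CH:5]Cc1ccc(OC)cc1`. In it, C4 is a methylene end that holds its original hydrogen and the former H9. C5 holds the former H8 and the methylene group of the chain, which stays attached to the same carbon. The benzene ring and the para methoxy group stay as they were drawn in the alkyne, now at the far end of an allyl group.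

43 reactions that we have computed ourselves make up a card of this reaction's class: each, as drawn, a diimide reduction of an alkyne, each with a path that joins its two ends; all of them pair diimide in its cis form with ethyne or another terminal alkyne; this reaction, of which the same holds, is not among them. The level is ωB97M-V/def2-TZVP//B3LYP-D3(BJ)/def2-SVP in the gas phase, the energies are electronic, and a barrier counts from the separated molecules. Eight of ten barriers of the card lie between 2.1 kcal/mol and 3.9 kcal/mol; the median, 3.4 kcal/mol, is the estimate for this reaction. With each member left out in turn, the median of the others misses its barrier by 0.6 kcal/mol on the mean and comes within two kcal/mol for 95% of them. For this reaction the calculation gives a barrier of 3.0 kcal/mol. Against the card's middle eight tenths this barrier lies inside the span. The estimate came out 0.4 kcal/mol too high, a miss about as large as the card's mean error of 0.6 kcal/mol. At the saddle point, H9-C4: between 1.67 Å and 1.75 Å in eight of ten of the card's reactions, 1.72 Å in their median, which is the estimate, 1.68 Å in the calculation, 0.04 Å apart; H8-C5: between 1.72 Å and 1.78 Å in eight of ten of the card's reactions, 1.75 Å in their median, which is the estimate, 1.71 Å in the calculation, 0.04 Å apart; H9-N9: between 1.11 Å and 1.13 Å in eight of ten of the card's reactions, 1.11 Å in their median, which is the estimate, 1.12 Å in the calculation, 0.01 Å apart; N8-H8: between 1.10 Å and 1.11 Å in eight of ten of the card's reactions, 1.11 Å in their median, which is the estimate, 1.12 Å in the calculation, 0.01 Å apart. Estimate and calculation alike have the two forming bonds equally long to within 0.03 Å. By how far its bonds have changed, this is an early transition state.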